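Which bonds have to be made in `O=[N+]([O-])c1cccc([N:5]=[N+:2]=[N-:7])c1.COC(=O)C[C:9]#[CH:6]>>COC(=O)C[c:9]1[n:7][n:2][n:5](-c2cccc([N+](=O)[O-])c2)[cH:6]1`? Two new bonds form, N5-C6 and N7-C9, and no bond is drawn as breaking. N5 carries the ring with the nitro group, C9 carries the methylene group of the ester side chain, and C6 carries the hydrogen of the alkyne end. C6-C9, drawn as a triple bond in the reactant, stands in the ring of the product. That product ring is five-membered. As drawn, from left to right, this step is a 1,3-dipolar cycloaddition of an azide to an alkyne.

What has to be known next? How high does the saddle point between the two ends stand, and what does "high" mean here: which kind of energy, which zero, which level? A number is worth nothing until its terms are named, and here they are: energies are given in electronic energy at ωB97M-V/def2-TZVP//B3LYP-D3(BJ)/def2-SVP in the gas phase and a barrier is counted from the separated molecules, unless something else is named. The calculation gives a barrier that comes to 19.6 kcal/mol in electronic energy above the separated molecules at ωB97M-V/def2-TZVP//B3LYP-D3(BJ)/def2-SVP in the gas phase.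

Is that the number to quote? It is a bare electronic energy, so the vibrations have yet to be counted. Zero-point energy comes first: the same saddle point shows a barrier that comes to 20.2 kcal/mol in electronic energy with zero-point energy above the separated molecules at ωB97M-V/def2-TZVP//B3LYP-D3(BJ)/def2-SVP in the gas phase. At B3LYP-D3(BJ)/def2-SVP in the gas phase, electronic energy with zero-point energy in place of electronic energy moves the barrier, counted from the separated molecules, by 0.6 kcal/mol: the two values count as about the same. And enthalpy? The step then carries a barrier that comes to 20.1 kcal/mol in enthalpy above the separated molecules at ωB97M-V/def2-TZVP//B3LYP-D3(BJ)/def2-SVP in the gas phase. At B3LYP-D3(BJ)/def2-SVP in the gas phase, enthalpy in place of electronic energy moves the barrier, counted from the separated molecules, by 0.5 kcal/mol: the two values count as about the same.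

The free energy of activation is the free energy of the saddle point minus that of the separated molecules, each in the chosen standard state. Two settings therefore stay open: the treatment of the low modes and the standard state. Take the plain treatment first: the saddle point stands at a barrier that comes to 30.4 kcal/mol in free energy (harmonic, 1 atm) above the separated molecules at ωB97M-V/def2-TZVP//B3LYP-D3(BJ)/def2-SVP in the gas phase. At B3LYP-D3(BJ)/def2-SVP in the gas phase, free energy (harmonic, 1 atm) in place of electronic energy raises the barrier, counted from the separated molecules, by 10.8 kcal/mol. What does the other standard state do? It brings a barrier that comes to 28.5 kcal/mol in free energy (harmonic, 1 M) above the separated molecules at ωB97M-V/def2-TZVP//B3LYP-D3(BJ)/def2-SVP in the gas phase. At B3LYP-D3(BJ)/def2-SVP in the gas phase, free energy (harmonic, 1 M) in place of electronic energy raises the barrier, counted from the separated molecules, by 8.9 kcal/mol. What of the low modes? Their treatment brings a barrier that comes to 32.9 kcal/mol in free energy (low modes after Grimme, 1 atm) above the separated molecules at ωB97M-V/def2-TZVP//B3LYP-D3(BJ)/def2-SVP in the gas phase. At B3LYP-D3(BJ)/def2-SVP in the gas phase, free energy (low modes after Grimme, 1 atm) in place of electronic energy raises the barrier, counted from the separated molecules, by 13.3 kcal/mol. One combination remains, and it comes out as a barrier that comes to 31.1 kcal/mol in free energy (low modes after Grimme, 1 M) above the separated molecules at ωB97M-V/def2-TZVP//B3LYP-D3(BJ)/def2-SVP in the gas phase. At B3LYP-D3(BJ)/def2-SVP in the gas phase, free energy (low modes after Grimme, 1 M) in place of electronic energy raises the barrier, counted from the separated molecules, by 11.5 kcal/mol.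

So much for the kind of energy. A sceptic still has to ask about the method itself: what do other levels say about the very same structures? On the geometries optimised at B3LYP-D3(BJ)/def2-SVP, the saddle point's and those of the minima on both sides, the barrier in electronic energy above the separated molecules in the gas phase comes to 13.6 kcal/mol at B3LYP-D3(BJ)/def2-SVP, 12.2 kcal/mol at B3LYP-D3(BJ)/6-31G(d), 18.3 kcal/mol at M06-2X/6-31G(d) and 19.6 kcal/mol at ωB97M-V/def2-TZVP. Each of these can be set against the level that produced the geometries. From B3LYP-D3(BJ)/def2-SVP to B3LYP-D3(BJ)/6-31G(d)//B3LYP-D3(BJ)/def2-SVP the barrier, counted from the separated molecules, falls by 1.4 kcal/mol; both barriers are in electronic energy in the gas phase. From B3LYP-D3(BJ)/def2-SVP to M06-2X/6-31G(d)//B3LYP-D3(BJ)/def2-SVP the barrier, counted from the separated molecules, rises by 4.7 kcal/mol; both barriers are in electronic energy in the gas phase.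

One question is left: where does the step lead? The step has a -67.5 kcal/mol reaction energy in electronic energy between the minima at the two ends of the path at ωB97M-V/def2-TZVP//B3LYP-D3(BJ)/def2-SVP in the gas phase. The calculation also finds a -65.4 kcal/mol reaction energy in electronic energy between the minima at the two ends of the path at B3LYP-D3(BJ)/def2-SVP in the gas phase.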